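`CC[N:2]1[CH2:5][CH2:4][C:1]1=O>>CC[N:2]=[C:1]=O.[CH2:5]=[CH2:4]`

`COc1ccc([N:2]2[CH2:5][CH2:4][C:1]2=O)cc1>>COc1ccc([N:2]=[C:1]=O)cc1.[CH2:5]=[CH2:4]`

Read from left to right, both reactions drawn here are of one class: each is a [2+2] cycloreversion of a beta-lactam to an alkene and an isocyanate.

The single change between the two structures is the group on N2: the ethyl member carries an ethyl group there, the 4-methoxyphenyl member a 4-methoxyphenyl group. Both starting molecules share one four-membered ring, made of N2, C1, C4 and C5. C1 is the carbonyl carbon, joined to N2 and C4 and holding its oxygen by a double bond; C4 and C5 are the two methylene carbons, and C5 closes the ring back onto N2. In both reactions two ring bonds break, C4-C1 and C5-N2, and no bond forms between atoms that were apart. The other two ring bonds, C4-C5 and N2-C1, each rise to a double bond. The changed group stands directly on N2, a reacting atom that loses its bond to C5. In the ethyl member a methylene carbon of the ethyl group is attached to N2; in the 4-methoxyphenyl member a benzene ring carbon is, and the methoxy group sits on the ring carbon opposite that one. C4 and C5 leave as ethene. C1 and N2 stay with the changed group and the oxygen as the isocyanate: ethyl isocyanate from the ethyl member, 4-methoxyphenyl isocyanate from the 4-methoxyphenyl member.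

The kind of energy and the medium stay the same throughout: electronic energy, in the gas phase; gaps of 1.0 kcal/mol or less are left uncalled; a barrier means, for both members, the height above the reactant at its lowest located minimum; no structure is optimised anew for either level: the geometries are those of B3LYP-D3(BJ)/def2-SVP.

The barriers at B3LYP-D3(BJ)/def2-SVP are 58.6 kcal/mol for the ethyl member and 56.4 kcal/mol for the 4-methoxyphenyl member: the 4-methoxyphenyl member has the lower barrier, by 2.2 kcal/mol.

At ωB97M-V/def2-TZVP the calculation gives 60.5 kcal/mol for the ethyl member and 60.5 kcal/mol for the 4-methoxyphenyl member, alike to the tenth and so too close to call.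

Going from B3LYP-D3(BJ)/def2-SVP to ωB97M-V/def2-TZVP, the barrier of the ethyl member moves by +1.9 kcal/mol, that of the 4-methoxyphenyl member by +4.1 kcal/mol; the 4-methoxyphenyl member's barrier less the ethyl member's makes a gap of -2.2 kcal/mol before the change and of 0.0 kcal/mol after, a move of 2.2 kcal/mol.

Taking the counted pairs of the class together, 41 pairs of 32 reactions, the sizes of the moves have these medians: 2.3 kcal/mol for a barrier, 0.4 kcal/mol for a gap; for eight of ten gaps the move is 0.5 kcal/mol or less; where the gap is called at B3LYP-D3(BJ)/def2-SVP, in 12 pairs, the order holds at ωB97M-V/def2-TZVP in 7, turns in none and is too close to call in 5; the class's count takes in this pair too.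

When a further pair of the class is taken up, the gap at B3LYP-D3(BJ)/def2-SVP stands for the gap at ωB97M-V/def2-TZVP, give or take 0.5 kcal/mol in eight cases of ten; a single barrier is another matter: its median move, 2.3 kcal/mol, is at least twice the gap's, 0.4 kcal/mol; the 0.5 kcal/mol comes from the spread of the gaps' moves and says nothing of the error of either level.

Worked on this pair: a move of 2.2 kcal/mol, beyond the allowance of 0.5 kcal/mol; and the order that is called at B3LYP-D3(BJ)/def2-SVP cannot be called at ωB97M-V/def2-TZVP.

How often such an estimate holds was counted on some computed cases of the class; for further cases it may hold less often.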